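Made and broken in `C[C:2](C)([C:6]#[CH:5])[O:8][S@@:3](=O)c1ccc([N+](=O)[O-])cc1>>C[C:2](C)=[C:6]=[CH:5][S@:3](=O)(c1ccc([N+](=O)[O-])cc1)=[O:8]`: C5-S3 forms, C2-O8 breaks. As drawn, from left to right, this step is a [2,3] rearrangement of a propargyl sulfinate to an allenyl sulfone.

Reading the left side: O8 links S3 to C2, and C2 carries two methyl groups plus the alkyne, whose inner carbon is C6 and whose terminal carbon is C5. S3 also holds a second oxygen and the para-nitrophenyl ring. Reading the right side: S3 now sits on C5 and carries two oxygens, O8 among them, and the aryl ring stays on it. C2, C6 and C5 make up the allene chain. As drawn, C6-C2 rises to a double bond, O8-S3 rises to a double bond, and C5-C6 goes from triple to double. At the transition state the reacting atoms form a ring of five atoms, here C2, C6, C5, S3 and O8.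

Open questions for later me: how high is that saddle point over the sulfinate? When the same geometries go to other levels, how far does the number move? What does a continuum solvent do to it? And where does the step end up in energy?

One saddle point, several correct numbers called the barrier. Fix the convention before quoting anything: energies are given in electronic energy at ωB97M-V/def2-TZVP//B3LYP-D3(BJ)/def2-SVP in the gas phase, unless something else is named, and a barrier is counted from the reactant at its lowest located minimum. The sulfinate faces a barrier in electronic energy above the reactant at its lowest located minimum at ωB97M-V/def2-TZVP//B3LYP-D3(BJ)/def2-SVP in the gas phase that comes to 30.5 kcal/mol.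

Now hold the geometries fixed and swap the level: the barrier in electronic energy above the reactant at its lowest located minimum in the gas phase, always with the saddle point and the minima on both sides as optimised at B3LYP-D3(BJ)/def2-SVP, comes to 29.7 kcal/mol at B3LYP-D3(BJ)/def2-SVP, 32.1 kcal/mol at M06-2X/def2-TZVP, 33.4 kcal/mol at ωB97X-D/6-311+G(d,p), 29.1 kcal/mol at ωB97X-D/def2-TZVP and 30.5 kcal/mol at ωB97M-V/def2-TZVP. Each shift gets its own note, taken against the level that made the geometries. First, in electronic energy in the gas phase, the change from B3LYP-D3(BJ)/def2-SVP to M06-2X/def2-TZVP//B3LYP-D3(BJ)/def2-SVP raises the barrier, counted from the reactant at its lowest located minimum, by 2.4 kcal/mol. Second, in electronic energy in the gas phase, the change from B3LYP-D3(BJ)/def2-SVP to ωB97X-D/6-311+G(d,p)//B3LYP-D3(BJ)/def2-SVP raises the barrier, counted from the reactant at its lowest located minimum, by 3.7 kcal/mol. Third, in electronic energy in the gas phase, the change from B3LYP-D3(BJ)/def2-SVP to ωB97X-D/def2-TZVP//B3LYP-D3(BJ)/def2-SVP moves the barrier, counted from the reactant at its lowest located minimum, by 0.6 kcal/mol, which counts as about the same.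

Solvent goes last, through four continuum settings on the geometries' own level. First, going from the gas phase to a conductor-like polarizable continuum model of acetonitrile at B3LYP-D3(BJ)/def2-SVP, in electronic energy, lowers the barrier, counted from the reactant at its lowest located minimum, by 1.8 kcal/mol. Second, going from the gas phase to the SMD (solvation model based on density) continuum model of acetonitrile at B3LYP-D3(BJ)/def2-SVP, in electronic energy, lowers the barrier, counted from the reactant at its lowest located minimum, by 1.8 kcal/mol. Third, going from the gas phase to a conductor-like polarizable continuum model of toluene at B3LYP-D3(BJ)/def2-SVP, in electronic energy, moves the barrier, counted from the reactant at its lowest located minimum, by 0.9 kcal/mol, which counts as about the same. Fourth, going from the gas phase to the SMD (solvation model based on density) continuum model of toluene at B3LYP-D3(BJ)/def2-SVP, in electronic energy, moves the barrier, counted from the reactant at its lowest located minimum, by 0.9 kcal/mol, which counts as about the same.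

Last question: the end of the path, at the allenyl sulfone. The step shows a -1.5 kcal/mol reaction energy in electronic energy between the minima at the two ends of the path at B3LYP-D3(BJ)/def2-SVP in the gas phase. The step shows a -12.9 kcal/mol reaction energy in electronic energy between the minima at the two ends of the path at ωB97M-V/def2-TZVP//B3LYP-D3(BJ)/def2-SVP in the gas phase.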